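Two bonds have to be made in `c1ccc(-[c:5]2[cH:4][cH:8]o[cH:7]2)cc1.FC[CH:9]=[O:3]>>FC[C@@H:9]1[C@@H:8]2O[C@@H:7]([C:5](c3ccccc3)=[CH:4]2)[O:3]1`: C8-C9 and C7-O3. The step drawn here, read from left to right, is a hetero-Diels-Alder reaction of a diene with a heterodienophile. No bond is lost outright, but others must change with them. C9-O3 drops to a single bond. In the five-membered ring, C8-C4 drops to a single bond and C5-C7 drops to a single bond, while C4-C5 rises to a double bond. The ring oxygen stays bonded to C7 and C8. C7 ends with two oxygens on it. The phenyl group stays on C5 and the fluoromethyl group stays on C9. The reacting atoms form a ring of six atoms at the transition state, and that transition state is the exo one.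

A sceptic wants three things settled before trusting any single figure. How high is the saddle point? High above what? And does the answer depend on the method used?

The terms come before the figure. Here the level is ωB97M-V/def2-TZVP//B3LYP-D3(BJ)/def2-SVP in the gas phase, energies are told in electronic energy and a barrier is measured from the separated molecules, save where something else is named. The calculation gives the step a barrier that comes to 19.6 kcal/mol in electronic energy above the separated molecules at ωB97M-V/def2-TZVP//B3LYP-D3(BJ)/def2-SVP in the gas phase.

Yet a figure of that kind takes the separated molecules as its zero. Where else can the count start? The two partners also form a complex at the reactant end of the path, and that minimum is a second zero. Counted from there, the same saddle point has a barrier that comes to 24.6 kcal/mol in electronic energy above the complex of the two partners at ωB97M-V/def2-TZVP//B3LYP-D3(BJ)/def2-SVP in the gas phase. How far apart do the two zeros lie? Counted from the complex of the two partners the barrier in electronic energy at B3LYP-D3(BJ)/def2-SVP in the gas phase is 7.0 kcal/mol higher than counted from the separated molecules. Keep basis-set superposition in mind: with a double-zeta basis, partners that sit close use each other's basis functions, so the complex and the saddle point both come out a few kcal/mol too low relative to the separated molecules.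

That leaves the method. What becomes of the barrier when the structures stay put and only the energy evaluation is swapped? Keeping the structures of the saddle point and of the minima on both sides as B3LYP-D3(BJ)/def2-SVP gave them, the barrier in electronic energy above the separated molecules in the gas phase is 17.5 kcal/mol at B3LYP-D3(BJ)/def2-SVP, 16.6 kcal/mol at M06-2X/6-31G(d), 16.8 kcal/mol at PBE0-D3(BJ)/def2-TZVP and 19.6 kcal/mol at ωB97M-V/def2-TZVP. Two of these values can also be held against the method that produced the geometry. With B3LYP-D3(BJ)/def2-SVP as the reference, M06-2X/6-31G(d)//B3LYP-D3(BJ)/def2-SVP moves the barrier, counted from the separated molecules, by no more than 0.9 kcal/mol, in electronic energy in the gas phase: the two values count as about the same. The next comparison takes the same form. With B3LYP-D3(BJ)/def2-SVP as the reference, PBE0-D3(BJ)/def2-TZVP//B3LYP-D3(BJ)/def2-SVP moves the barrier, counted from the separated molecules, by no more than 0.7 kcal/mol, in electronic energy in the gas phase: the two values count as about the same.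

One question remains: where does the step lead, once the saddle point is passed? The calculation finds a reaction energy that comes to 6.3 kcal/mol in electronic energy between the minima at the two ends of the path at B3LYP-D3(BJ)/def2-SVP in the gas phase. The path shows a reaction energy that comes to 1.0 kcal/mol in electronic energy between the minima at the two ends of the path at ωB97M-V/def2-TZVP//B3LYP-D3(BJ)/def2-SVP in the gas phase.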